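In `CC(=O)O[CH2:7][C:1]1([N+:8](C)(C)[O-:9])CCC1>>CC(=O)O[CH:7]=[C:1]1CCC1.C[N:8](C)[OH:9]` the bonds to make and break are H7-O9, H7-C7 and C1-N8. The step drawn here, read from left to right, is a Cope elimination. The reactant, `CC(=O)O[CH2:7][C:1]1([N+:8](C)(C)[O-:9])CCC1`, is a tertiary amine oxide built on a cyclobutane ring. C1 is a ring carbon that carries no hydrogen: its four neighbours are two ring carbons, N8 and C7. N8 holds two methyl groups and O9, and it bears a formal positive charge. O9 is bonded to N8 alone and bears a formal negative charge. C7 is a methylene carbon outside the ring, and it holds H7, one further hydrogen and the single-bonded oxygen of an acetate ester. In the step, H7-O9 forms, H7-C7 breaks, C1-N8 breaks, and C7-C1 rises to a double bond. One product is the enol acetate `CC(=O)O[CH:7]=[C:1]1CCC1`, whose new double bond joins ring carbon C1 to C7; C1 now bears no nitrogen, and C7 bears one hydrogen and the ester oxygen. The other product is dimethylhydroxylamine, `C[N:8](C)[OH:9]`, in which O9 now bears the former H7 and neither N8 nor O9 has a formal charge. In this class one molecule passes through the saddle point; level, geometries and harmonic frequencies: B3LYP-D3(BJ)/def2-SVP; an ideal gas, 298.15 K, 1 atm; barriers count from the reactant at its lowest located minimum. Three terms lead from the electronic barrier to the free energy of activation: zero-point energy, thermal enthalpy, and minus the temperature times the entropy, each as a change. This step's barrier goes from 23.6 kcal/mol in electronic energy to 18.3 kcal/mol in free energy: by -5.3 kcal/mol. Taken alone the entropy term amounts to -0.9 kcal/mol; with one molecule, translation is kept and rotation nearly so, and what changes is vibration. Four in five of 86 counted steps of the class show a correction from -5.5 kcal/mol to -3.5 kcal/mol, median -4.5 kcal/mol; this step's correction lies inside that range. Take 4.5 kcal/mol off a further step's electronic barrier to estimate its barrier in free energy; of the class's counted steps at least four in five lay within the margin, 1.0 kcal/mol. Here: 19.1 kcal/mol with the median correction, 18.3 kcal/mol by the calculation: 0.8 kcal/mol apart, inside the margin. This step's electronic barrier is better taken from ωB97M-V/def2-TZVP, which on the same geometries gives 31.2 kcal/mol.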